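Student: When someone quotes "the barrier" of this step, which number do they mean?

Tutor: Start with the bonds in `COc1cccc([S@:3](=O)[O:7][CH2:5][C:9](Cl)=[CH2:8])c1>>COc1cccc([S:3](=O)([CH2:8][C:9](Cl)=[CH2:5])=[O:7])c1`: C8-S3 has to form and C5-O7 has to break. As drawn, from left to right, this step is a [2,3] rearrangement of an allyl sulfinate to an allyl sulfone. Now read the two sides against each other. In the reactant, O7 links S3 to C5, and the carbon-carbon double bond runs from C9 to C8, with chlorine on C9. In the product, S3 carries C8 directly, O7 is a second doubly bonded oxygen on S3, and C5 is the methylene end of the alkene. So C8-C9 drops to a single bond, C9-C5 rises to a double bond, and O7-S3 rises to a double bond. At the transition state the reacting atoms form a ring of five atoms: S3, O7, C5, C9 and C8.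

How high does that saddle point stand above the reactant, and how far does the figure move with the kind of energy quoted? A convention comes first: energies are given in electronic energy at ωB97M-V/def2-TZVP//B3LYP-D3(BJ)/def2-SVP in the gas phase and a barrier is counted from the reactant at its lowest located minimum, unless something else is named. On that convention, the step has a 37.6 kcal/mol barrier above the reactant at its lowest located minimum, in electronic energy at ωB97M-V/def2-TZVP//B3LYP-D3(BJ)/def2-SVP in the gas phase.

Now go from one kind of energy to the next. Zero-point energy is the vibrational energy that a molecule keeps even in its lowest vibrational state. With that term included, the calculation finds a 36.4 kcal/mol barrier above the reactant at its lowest located minimum, in electronic energy with zero-point energy at ωB97M-V/def2-TZVP//B3LYP-D3(BJ)/def2-SVP in the gas phase. Next in line stands a 36.1 kcal/mol barrier above the reactant at its lowest located minimum, in enthalpy at ωB97M-V/def2-TZVP//B3LYP-D3(BJ)/def2-SVP in the gas phase. The step then shows a 37.4 kcal/mol barrier above the reactant at its lowest located minimum, in free energy (harmonic, 1 atm) at ωB97M-V/def2-TZVP//B3LYP-D3(BJ)/def2-SVP in the gas phase. The low modes get their own treatment in a 36.8 kcal/mol barrier above the reactant at its lowest located minimum, in free energy (low modes after Grimme, 1 atm) at ωB97M-V/def2-TZVP//B3LYP-D3(BJ)/def2-SVP in the gas phase. The standard state is the last setting to change. The harmonic treatment then comes to a 37.4 kcal/mol barrier above the reactant at its lowest located minimum, in free energy (harmonic, 1 M) at ωB97M-V/def2-TZVP//B3LYP-D3(BJ)/def2-SVP in the gas phase. The low-mode treatment comes to a 36.8 kcal/mol barrier above the reactant at its lowest located minimum, in free energy (low modes after Grimme, 1 M) at ωB97M-V/def2-TZVP//B3LYP-D3(BJ)/def2-SVP in the gas phase.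

Where does the step lead? The path has a 2.4 kcal/mol reaction energy between the minima at the two ends of the path, in electronic energy at B3LYP-D3(BJ)/def2-SVP in the gas phase. The step has a -11.7 kcal/mol reaction energy between the minima at the two ends of the path, in electronic energy at ωB97M-V/def2-TZVP//B3LYP-D3(BJ)/def2-SVP in the gas phase.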